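Take the reaction as drawn, and look at what sits on the atoms that react: `N#C[C:1]1(C#N)[CH:3]=[CH:7][CH:10]=[CH:6][CH2:4][S:9]1(=O)=O>>N#C[C:1](C#N)=[CH:3]/[CH:7]=[CH:10]\[CH:6]=[CH2:4].O=[S:9]=O`. The step drawn here, read from left to right, is a cheletropic loss of sulfur dioxide from a 2,7-dihydrothiepine 1,1-dioxide to a hexa-1,3,5-triene whose middle double bond is cis along the chain.

What does C1 carry? Two cyano groups, and its ring neighbours are S9 and C3. What does C4 carry? Two hydrogens, and its ring neighbours are S9 and C6. S9 bears two oxygens and links C1 to C4, closing a ring of seven atoms. Which bonds break? You have two: C1-S9 and C4-S9. S9 leaves with its two oxygens as the small molecule on the right of the arrow. What becomes of the carbons? They stay as an open chain of six, running from C1 through C3, C7, C10 and C6 to C4. C3-C7 drops to a single bond, and C10-C6 drops to a single bond. C1-C3 rises to a double bond, C7-C10 rises to a double bond, and C6-C4 rises to a double bond. In the triene, you find the two cyano groups on one end carbon, C1, while C4 is a methylene end.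

The zero of every barrier is the reactant at its lowest located minimum; all barriers rest on electronic energies from B3LYP-D3(BJ)/def2-SVP; a solvent model enters by single points alone, on the geometries optimised in the gas phase. This step has a barrier of 8.9 kcal/mol in the gas phase and one of 8.5 kcal/mol in a conductor-like polarizable continuum model of toluene; that makes a shift of -0.4 kcal/mol. In the class as counted, 137 steps, the shifts centre on a median of +0.6 kcal/mol, with eight of ten inside +0.1 kcal/mol to +0.8 kcal/mol; this step is one of the counted; it lies below that span. As for a further step of this class, its barrier in the gas phase plus 0.6 kcal/mol stands for the one in the conductor-like model of toluene, the margin being 0.5 kcal/mol (so far does the span reach from its median); the margin is as wide as the shift scatters in the class and says nothing of a model's accuracy; the margin of this class is larger than half of its median shift (0.5 kcal/mol against 0.6 kcal/mol): in eight of ten counted steps the barrier shifts the same way, by +0.1 kcal/mol at one end and +0.8 kcal/mol at the other. Worked through for this step, 8.9 kcal/mol plus 0.6 kcal/mol equals 9.5 kcal/mol; the barrier computed in the conductor-like model of toluene is 8.5 kcal/mol; the two lie 1.0 kcal/mol apart, outside the margin; had nothing been added, only 0.4 kcal/mol would lie between the two: this step is served better without the rule. With the geometries unchanged, a better level, ωB97M-V/def2-TZVP, gives this step a gas-phase barrier of 24.1 kcal/mol.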